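Let us begin with what the forecaster could see: the structures, the bonds that change, the level, the medium and the question asked. It could see no number of the calculation. On the board we write `Clc1cc[n:3]cc1.CO[CH2:5][Br:8]>>CO[CH2:5][n+:3]1ccc(Cl)cc1.[Br-:8]`. As drawn, from left to right, this step is a Menshutkin-type alkylation of an azine or azole at nitrogen by an alkyl halide. Partner A is `Clc1cc[n:3]cc1`, which bears N3, and partner B is `CO[CH2:5][Br:8]`, which bears C5 and Br8.

We read the drawing first. Partner A has a ring of six atoms, with N3 in the ring and chlorine on the carbon across from it. In partner B, C5 is a methylene carbon bonded to Br8 and to the oxygen of the methoxy group. The drawn products are a ring cation with C5 on N3 and a free bromide. N3-C5 forms and C5-Br8 breaks.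

Now the reasoning from those structures alone. The forecaster reasoned that N3 would attack C5 from the side opposite Br8. It reasoned that the ring chlorine would make the nitrogen lone pair less available and would raise the barrier somewhat. The forecaster judged the methoxy group on C5 to be the main factor. The oxygen lone pair should spread into the emptying orbital at C5 as the bromine departs, and that should make the substitution easier. The forecaster pictured a saddle point with the leaving bond already stretched and the incoming bond still long. The forecaster assumed that the polar medium would help the developing ions. The forecaster concluded that the transition state would come before the midpoint of the path and would be early, and it guessed a figure for the barrier and for each of the two distances.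

We turn to the calculation. How high is the climb? Unless something else is named, barriers are counted from the complex of the two partners and given in electronic energy, in a conductor-like polarizable continuum model of acetonitrile, at PBE0-D3(BJ)/def2-TZVP//B3LYP-D3(BJ)/ma-def2-SVP (with p functions on hydrogen); the geometries were optimised in that medium too. The climb to the saddle point comes out as a barrier of 7.8 kcal/mol above the complex of the two partners, in electronic energy at PBE0-D3(BJ)/def2-TZVP//B3LYP-D3(BJ)/ma-def2-SVP (with p functions on hydrogen) in a conductor-like polarizable continuum model of acetonitrile. The blind forecast of 12.0 kcal/mol for the barrier in electronic energy above the complex of the two partners at PBE0-D3(BJ)/def2-TZVP//B3LYP-D3(BJ)/ma-def2-SVP (with p functions on hydrogen) in a conductor-like polarizable continuum model of acetonitrile lies 4.2 kcal/mol over the calculated value. For the whole step there is a -18.4 kcal/mol reaction energy between the minima at the two ends of the path, in electronic energy at PBE0-D3(BJ)/def2-TZVP//B3LYP-D3(BJ)/ma-def2-SVP (with p functions on hydrogen) in a conductor-like polarizable continuum model of acetonitrile.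

Next we pull the saddle point apart into its two partners. The electronic distortion energy of partner A at B3LYP-D3(BJ)/ma-def2-SVP (with p functions on hydrogen) in a conductor-like polarizable continuum model of acetonitrile, 0.1 kcal/mol, is smaller than that of partner B, 8.2 kcal/mol. Between them the calculation has an electronic interaction energy of -6.4 kcal/mol between the two distorted partners at the transition state at B3LYP-D3(BJ)/ma-def2-SVP (with p functions on hydrogen) in a conductor-like polarizable continuum model of acetonitrile.

What does the saddle point look like? On the forming bond, the path runs to N3-C5 measuring 1.51 Å at the product end of the path. The optimised structure has N3-C5 measuring 2.45 Å at the transition state. The forecast of 2.25 Å for N3-C5 is 0.20 Å shorter than the calculated value.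

On the breaking bond we write down C5-Br8 measuring 2.08 Å at the reactant end of the path, and then C5-Br8 measuring 2.60 Å at the transition state. The forecast of 2.60 Å for C5-Br8 is exactly the calculated value and counts as a hit.

How far have the two bonds come? The charges are IAO charges and the bond orders are of Wiberg's kind, in the IAO basis, at B3LYP-D3(BJ)/ma-def2-SVP (with p functions on hydrogen). At the saddle point we read N3-C5 with a bond order of 0.15 at the transition state and C5-Br8 with a bond order of 0.37. Put as progress, N3-C5 has made 16% of its change in bond order, and C5-Br8 has made 57% of its change in bond order. On average the two forming and breaking bonds stand at 36% of their change in bond order. The pair of bonds shows a synchronicity of 0.44 at the transition state. Along the path the bonds change in one stage. The blind forecast that the transition state would be early holds: the saddle point is early.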